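In `O=[C:3]=[C:6](F)F.FC(F)(F)OC[C:4]#[CH:9]>>O=[C:3]1[C:6](F)(F)[CH:9]=[C:4]1COC(F)(F)F`, C6 carries two fluorine atoms and is doubly bonded to C3, which in turn holds a doubly bonded oxygen. On the other side, C9 is the alkyne end with one hydrogen, and C4 carries the methylene group that leads through oxygen to the trifluoromethyl group. Partner A is `O=[C:3]=[C:6](F)F`, which bears C3 and C6, and partner B is `[CH:9]#[C:4]COC(F)(F)F`, which bears C4 and C9.

As drawn, from left to right, this step is a [2+2] cycloaddition of a ketene with an alkyne to a cyclobutenone.

The drawing asks for two new bonds, C6-C9 and C3-C4. The product holds a four-membered ring. C3 keeps its oxygen and C6 keeps both fluorines, while C6-C3 drops to a single bond and C4-C9 ends as a double bond. Do both new bonds grow at one pace, or does one of them run ahead?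

Before the geometry, a word on the frontier orbitals. Which pair lies closer, the filled orbital of partner A with the empty one of partner B, or the reverse? The gap from the HOMO of partner B to the LUMO of partner A at B3LYP-D3(BJ)/def2-SVP, 5.2 eV, is smaller than the gap from the HOMO of partner A to the LUMO of partner B at B3LYP-D3(BJ)/def2-SVP, 6.6 eV.

Now the saddle point itself. How long are the two new contacts there? The optimised structure has C6-C9 at 2.77 Å and C3-C4 at 1.95 Å at the transition state.

A second measure comes next. By bond order is meant the Wiberg bond order in the IAO basis, at B3LYP-D3(BJ)/def2-SVP. How far has each new bond come by this measure? At this point, the bond order of C6-C9 at the transition state, 0.10, is smaller than that of C3-C4, 0.34. Along the path C6-C9 lags behind C3-C4, and the path runs in two stages through a single transition state, with no minimum between them. This is an early transition state.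

How high is the climb to that point? The level is ωB97M-V/def2-TZVP//B3LYP-D3(BJ)/def2-SVP in the gas phase, the energies are given in electronic energy with zero-point energy and a barrier is counted from the separated molecules, unless something else is named. The calculation gives a barrier that comes to 9.6 kcal/mol in electronic energy with zero-point energy above the separated molecules at ωB97M-V/def2-TZVP//B3LYP-D3(BJ)/def2-SVP in the gas phase.

How is the cost of bending shared between the partners? The electronic distortion energy of partner A at B3LYP-D3(BJ)/def2-SVP in the gas phase, 14.5 kcal/mol, is larger than that of partner B, 3.2 kcal/mol. The 14.5 kcal/mol of electronic energy to distort partner A, the 3.2 kcal/mol of electronic energy to distort partner B and the electronic interaction energy of -13.0 kcal/mol between them add up to the barrier of 4.7 kcal/mol in electronic energy above the separated molecules at B3LYP-D3(BJ)/def2-SVP in the gas phase.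

Where does the step end? Once the ring has closed, the calculation arrives at a -70.0 kcal/mol reaction energy in electronic energy with zero-point energy between the separate, relaxed molecules of the two sides at ωB97M-V/def2-TZVP//B3LYP-D3(BJ)/def2-SVP in the gas phase.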